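Start with `C[CH:5]1O[C:3](N)=[N:7][C:2]1=O` as drawn. It is a five-membered ring. C5 is a saturated ring carbon that carries a methyl group and a hydrogen, and it is bonded to the ring oxygen on one side and to the carbonyl carbon C2 on the other. C3 sits between that same ring oxygen and N7, carries an amino group, and is drawn with a double bond to N7. N7 in turn is joined to C2. In the product `C[CH:5]1O[C:3]1(N)[N:7]=[C:2]=O` the ring has three members: C5, the oxygen and C3. The amino group is still on C3, and N7 and C2 now hang from C3 as an isocyanate group. To get there, C5-C2 breaks and C5-C3 forms, while C3-N7 drops to a single bond and C2-N7 rises to a double bond. The reacting atoms C5, C3, N7 and C2 make up a ring of four atoms at the transition state.

What would one expect from the drawings alone? The forecaster reasoned that giving up a carbon-carbon single bond should be poorly repaid by closing a three-membered ring. It reasoned that the product should therefore lie above the reactant and that the transition state should be late. The forecaster pictured C5 as detached from C2 at that point and only starting to bond to C3. It expected C5-C2 to change before C5-C3. The forecaster concluded that a stretched region would come behind the transition state, so that ring closure would finish afterwards and the single barrier would hide two stages. The barrier itself was expected to be that of an alkyl shift that also opens a stabilised ring.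

Now to the path itself, with two conventions set down. For the energies, barriers are counted from the minimum at the reactant end of the path; unless something else is named they are given in electronic energy, in the gas phase, at B3LYP-D3(BJ)/def2-SVP. For the bonding, bond orders are Wiberg bond orders in the IAO basis.

The thing to watch at the reactant end is how C5 stands between its old partner C2 and its new partner C3: at 5% of the stretch of the path in which the bonds change the electronic energy at B3LYP-D3(BJ)/def2-SVP in the gas phase is 37.7 kcal/mol above the minimum at the reactant end of the path, with C5-C3 at 2.09 Å (bond order 0.02), C5-C2 at 1.74 Å (0.81).

Next comes the question of where the top lies, and the transition state comes at 62% of the stretch of the path in which the bonds change. The climb to that point comes out as a barrier of 76.7 kcal/mol in electronic energy above the minimum at the reactant end of the path at B3LYP-D3(BJ)/def2-SVP in the gas phase. A single-point energy on the same geometries gives a barrier of 77.1 kcal/mol in electronic energy above the minimum at the reactant end of the path at ωB97M-V/def2-TZVP//B3LYP-D3(BJ)/def2-SVP in the gas phase. On the height of the climb: the blind forecast of 52.0 kcal/mol for the barrier in electronic energy above the minimum at the reactant end of the path at B3LYP-D3(BJ)/def2-SVP in the gas phase was 24.7 kcal/mol too low. As to the place of the saddle point, the blind forecast that the transition state would be late does not hold: judged by how far the bond changes have come, the transition state is central.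

How do the two bonds at C5 stand at the top? The computed bond orders say that at the transition state, C5-C3 is less advanced than C5-C2. Beyond the top, look again at the same two distances from C5: at 76% of the stretch of the path in which the bonds change the electronic energy at B3LYP-D3(BJ)/def2-SVP in the gas phase is 73.3 kcal/mol above the minimum at the reactant end of the path, with C5-C3 at 1.75 Å (bond order 0.62), C5-C2 at 2.36 Å (0.09).

That leaves the sequence and the shape of the path. The blind forecast that C5-C2 would change before C5-C3 along the path has the numbers leaning in its favour: they put C5-C2 ahead, though not by enough on every measure for a firm call. Regarding the number of stages, the forecast that the path would run in two stages does not hold: along the path the bonds change in one stage.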